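`C[CH:1](C)[NH:8][C:9](C)(C)[CH:4](C)C`

The bonds to watch are C4-H1, C9-C4 and C1-H1: which of them has to be made, and which has to be broken? Look at the step as drawn: `C[CH:1](C)[NH:8][C:9](C)(C)[CH:4](C)C>>C[C:1](C)=[NH+:8][C-:9](C)C.C[CH2:4]C`. Its class: steps of two public data sets, computed anew, in which bonds between the same elements form, break and change their order in the same pattern.

Start on the left of the arrow, where you have a single molecule, `C[CH:1](C)[NH:8][C:9](C)(C)[CH:4](C)C`, a secondary amine. N8 carries one hydrogen and two carbon substituents. What stands on C1? Two methyl groups and the hydrogen H1: that is an isopropyl group on nitrogen. And what stands on C9? Two methyl groups and C4, while C4 in turn carries two methyl groups and one hydrogen of its own. C9 bears no hydrogen at all.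

Now, what has to change? You can read it off the labels. C1-H1 breaks, and C4-H1 forms: H1 leaves C1 and ends up on C4. C9-C4 breaks, and that cuts the molecule in two. Two bonds break, then, and one forms. C1-N8 rises to a double bond. The methyl groups on C1, C9 and C4 are carried through as drawn. Which atoms make up the ring at the saddle point? C1, N8, C9, C4 and H1: the reacting atoms there form a ring of five atoms.

On the right you have two molecules. One is `C[CH2:4]C`, propane: C4 with its two methyl groups, now bearing the former H1 where C9 stood. The other, `C[C:1](C)=[NH+:8][C-:9](C)C`, bears formal charges that are new: plus on N8, which keeps its hydrogen, and minus on C9, which is left with N8 and its two methyl groups.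

Gas phase, electronic energies, barriers from the minimum at the reactant end of the path; the geometries come from B3LYP-D3(BJ)/def2-SVP. This step's barrier is 83.1 kcal/mol at M06-2X/def2-TZVP and 83.6 kcal/mol at ωB97M-V/def2-TZVP: it moves by +0.5 kcal/mol. The class's own record, 79 steps computed alike: a median move of +0.4 kcal/mol, eight of ten from -0.1 kcal/mol to +0.8 kcal/mol: this step lies inside that span. A small median move, +0.4 kcal/mol: what counts on a next step of this class computed alike is the allowance, 0.5 kcal/mol around the barrier at M06-2X/def2-TZVP with the median added: it held in eight of ten or more of these steps. For this step the sum is 83.5 kcal/mol and the barrier at ωB97M-V/def2-TZVP 83.6 kcal/mol: 0.1 kcal/mol apart, within the allowance; without the median added the miss is 0.5 kcal/mol; this step is one of the 79 steps counted.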